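What is the barrier of the step `C[Si](C)(C)[N:4]=[N+:7]=[N-:9].Fc1ccccc1[C:1]#[CH:8]>>C[Si](C)(C)[n:4]1[n:7][n:9][cH:8][c:1]1-c1ccccc1F`, and what does that number depend on?

On the azide, N4 carries the trimethylsilyl group, N7 stands in the middle and N9 is the far end. On the alkyne, C1 carries the fluorophenyl ring and C8 carries one hydrogen. Two bonds form, N4-C1 and N9-C8. The product holds a five-membered ring of three nitrogens and two carbons, with the silyl group and the aryl ring on neighbouring ring atoms. The step drawn here, read from left to right, is a 1,3-dipolar cycloaddition of an azide to an alkyne.

The forecaster reasoned that the aryl group should lower the barrier somewhat by conjugation and by polarizing the triple bond. The forecaster thought that the silyl group should make the far end of the azide more nucleophilic and the substituted end more electrophilic, and that this should help a bit, but that polarity is mistaken: in an azide the substituted nitrogen is the nucleophilic end and the far nitrogen the electrophilic one. The silyl group and the ring would end up adjacent, and the forecaster expected that to work against both effects. The forecaster reasoned that the two new bonds and the new ring should outweigh the loss of an alkyne pi bond. It expected the neighbouring silyl and aryl groups in the product to trim the energy released slightly.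

To put a number on the step, the level is ωB97M-V/def2-TZVP//B3LYP-D3(BJ)/def2-SVP in the gas phase, the energies are given in electronic energy and a barrier is counted from the separated molecules, unless something else is named. The calculation finds a barrier that comes to 20.3 kcal/mol above the separated molecules, in electronic energy at ωB97M-V/def2-TZVP//B3LYP-D3(BJ)/def2-SVP in the gas phase. On this height, the blind forecast of 25.0 kcal/mol for the barrier in electronic energy above the separated molecules at ωB97M-V/def2-TZVP//B3LYP-D3(BJ)/def2-SVP in the gas phase proved 4.7 kcal/mol too high.

Zero-point energy comes next, with a barrier that comes to 21.0 kcal/mol above the separated molecules, in electronic energy with zero-point energy at ωB97M-V/def2-TZVP//B3LYP-D3(BJ)/def2-SVP in the gas phase. The enthalpy of activation is the heat content of the saddle point minus that of the separated molecules, with zero-point and thermal energy included. For enthalpy the step has a barrier that comes to 20.6 kcal/mol above the separated molecules, in enthalpy at ωB97M-V/def2-TZVP//B3LYP-D3(BJ)/def2-SVP in the gas phase. Free energy brings a barrier that comes to 34.6 kcal/mol above the separated molecules, in free energy (harmonic, 1 atm) at ωB97M-V/def2-TZVP//B3LYP-D3(BJ)/def2-SVP in the gas phase. Treating the low modes after Grimme leads to a barrier that comes to 35.5 kcal/mol above the separated molecules, in free energy (low modes after Grimme, 1 atm) at ωB97M-V/def2-TZVP//B3LYP-D3(BJ)/def2-SVP in the gas phase. The other standard state gives a barrier that comes to 32.7 kcal/mol above the separated molecules, in free energy (harmonic, 1 M) at ωB97M-V/def2-TZVP//B3LYP-D3(BJ)/def2-SVP in the gas phase. With the low modes after Grimme, that standard state gives a barrier that comes to 33.6 kcal/mol above the separated molecules, in free energy (low modes after Grimme, 1 M) at ωB97M-V/def2-TZVP//B3LYP-D3(BJ)/def2-SVP in the gas phase.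

Now the level of theory: the barrier in electronic energy above the separated molecules in the gas phase, always with the saddle point and the minima on both sides as optimised at B3LYP-D3(BJ)/def2-SVP, comes to 13.5 kcal/mol at B3LYP-D3(BJ)/def2-SVP, 18.4 kcal/mol at B3LYP-D3(BJ)/def2-TZVP, 19.9 kcal/mol at M06-2X/6-311+G(d,p) and 20.3 kcal/mol at ωB97M-V/def2-TZVP. Within one functional, set against B3LYP-D3(BJ)/def2-SVP, B3LYP-D3(BJ)/def2-TZVP//B3LYP-D3(BJ)/def2-SVP raises the barrier, counted from the separated molecules, by 4.9 kcal/mol; both barriers are in electronic energy in the gas phase. With another functional and basis set, set against B3LYP-D3(BJ)/def2-SVP, M06-2X/6-311+G(d,p)//B3LYP-D3(BJ)/def2-SVP raises the barrier, counted from the separated molecules, by 6.4 kcal/mol; both barriers are in electronic energy in the gas phase.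

The step leads to the ring. The path has a -60.9 kcal/mol reaction energy between the minima at the two ends of the path, in electronic energy at ωB97M-V/def2-TZVP//B3LYP-D3(BJ)/def2-SVP in the gas phase. It also has a -58.7 kcal/mol reaction energy between the minima at the two ends of the path, in electronic energy at B3LYP-D3(BJ)/def2-SVP in the gas phase. The step further has a -67.3 kcal/mol reaction energy between the separate, relaxed molecules of the two sides, in electronic energy at ωB97M-V/def2-TZVP//B3LYP-D3(BJ)/def2-SVP in the gas phase. The blind forecast of -54.0 kcal/mol for the reaction energy in electronic energy between the separate, relaxed molecules of the two sides at ωB97M-V/def2-TZVP//B3LYP-D3(BJ)/def2-SVP in the gas phase proved 13.3 kcal/mol too high.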